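What could the forecaster see, and what not? It had the two reactants, `C=C(C)[CH:4]=[O:5]` and `C#[C:8][CH2:7][NH2:2]`, the two products, `[NH:2]=[CH2:7]` and `C#[C:8][CH:4](C(=C)C)[OH:5]`, and the bonds that change. It saw no length, no bond order and no energy from the calculation.

What do the drawn structures say by themselves? C8 is an alkyne carbon bonded to the methylene carbon C7, and C7 bears the amine nitrogen N2 with its hydrogen H2. In the aldehyde, C4 is the carbonyl carbon and O5 its oxygen, and C4 is attached to an isopropenyl group. Between the reactants and the products C8-C4 forms and H2-O5 forms, while C7-C8 breaks and N2-H2 breaks. C7-N2 rises to a double bond, and C4-O5 drops to a single bond. The six atoms H2, N2, C7, C8, C4 and O5 close a ring at the transition state.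

How high did the forecaster think the barrier would be? The forecaster reasoned that breaking a carbon-carbon single bond should make the step costly. It thought that the alkyne carbon could carry some developing negative charge and could attack the aldehyde carbon, which should ease the cost somewhat. The forecaster judged that the isopropenyl group next to the carbonyl would give no help. The lone pair on nitrogen was expected to support the growing double-bond character between C7 and N2. Weighing these, the forecaster concluded that the barrier should remain a demanding one.

What look did it give the transition state? The forecaster assumed that the two sides would differ little in energy, so it expected a central transition state. It pictured C8-C4 as still long there. The hydrogen was expected to sit about evenly between nitrogen and oxygen, somewhat closer to oxygen.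

The RGD1 data set gives the saddle point and the energies: electronic energies at B3LYP-D3/TZVP in the gas phase, each side as the set optimised it, each molecule on its own. Ours, on the set's geometries, are the bond orders (Wiberg, IAO basis) and the IAO charges, at B3LYP-D3(BJ)/def2-SVP. The set assigned the saddle point to this reaction with a trained classifier, and it reports no path followed from it at a DFT level.

How long are the two new bonds at the saddle point? The optimised structure has C8-C4 measuring 1.70 Å at the transition state. On this carbon-carbon distance, the forecast of 2.20 Å for C8-C4 came out 0.50 Å too long. The hydrogen comes next, with H2-O5 measuring 1.42 Å. The forecast of 1.30 Å for H2-O5 came out 0.12 Å too short, which counts as a hit.

And the two bonds that break? The same geometry shows C7-C8 measuring 1.95 Å and N2-H2 measuring 1.11 Å. The hydrogen is still closer to nitrogen, so the guess that it would sit somewhat closer to oxygen did not hold.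

How far has each bond come? For the two bonds to C8: C8-C4 has made 71% of its change in bond order, and C7-C8 has made 56% of its change in bond order. For the two bonds to H2: H2-O5 has made 29% of its change in bond order, and N2-H2 has made 31% of its change in bond order. The two bonds that only change their order appear as C7-N2 with a bond order of 1.43 and C4-O5 with a bond order of 1.25.

Where does that place the saddle point between the two sides? On average the four forming and breaking bonds stand at 47% of their change in bond order. As to its position, the blind forecast that the transition state would be central holds: this is a central transition state.

How do the two sides compare in energy? The data set has a reaction energy that comes to 17.3 kcal/mol. For the way back it has a reverse barrier above the separate products that comes to 33.4 kcal/mol. At this level, the reaction energy puts the two sides further apart than the forecaster assumed.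

How high is the forward climb? The saddle point stands as a 50.8 kcal/mol barrier above the separate reactants. Against this number, the blind forecast of 42.0 kcal/mol for the barrier came out 8.8 kcal/mol too low.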